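The reactant `CC[B:1](CC)[C@@H:8]1[CH:9]=[CH:7][CH:3]=[C:2]1Br` is a five-membered ring with one saturated carbon, C8, which carries a hydrogen and the diethylboryl group through boron B1. C8 has two ring neighbours. C2 carries the bromine and is doubly bonded to C3, while C9 carries a hydrogen and is doubly bonded to C7. The ring bond C3-C7 is drawn single. The carbon that holds boron has a halogen-bearing neighbour on one side and a plain methine neighbour on the other.

The fork lies in the direction in which boron moves. In the shift onto the substituted carbon, drawn as `CC[B:1](CC)[C@@H:8]1[CH:9]=[CH:7][CH:3]=[C:2]1Br>>CC[B:1](CC)[C:2]1(Br)[CH:8]=[CH:9][CH:7]=[CH:3]1`, B1-C8 breaks and B1-C2 forms. C8-C9 and C3-C7 gain double-bond character, and C2-C3 and C7-C9 drop to single bonds. C2 ends as a saturated carbon holding both bromine and boron. In the shift away from the group, drawn as `CC[B:1](CC)[C@H:8]1[CH:9]=[CH:7][CH:3]=[C:2]1Br>>CC[B:1](CC)[C@@H:9]1[CH:8]=[C:2](Br)[CH:3]=[CH:7]1`, B1-C8 breaks and B1-C9 forms. Here C8-C2 and C7-C3 gain double-bond character, and C9-C7 and C3-C2 drop to single bonds. The bromine stays on C2, now doubly bonded to C8. Both paths break the same bond and differ in the carbon that receives boron. The reactants in the two drawings are mirror images, but either enantiomer can take either path.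

What one would expect from the structures alone was set out in a blind forecast. The forecaster reasoned that the substituents should decide the direction. It expected that the bromine would stay on a diene carbon on the path toward C9 and that its lone pairs would keep their overlap with the pi system. On the path toward C2, the bromine would lose that conjugation and would have to share its carbon with boron. The forecaster reasoned that the inductive pull of the bromine would make C2 a poorer donor toward boron in the bridged arrangement. It argued that a product of higher energy should bring a higher transition state as well. The forecaster expected that the shift away from the bromine-bearing carbon would have the lower barrier. It judged that the margin would be moderate, since the bridged geometry should be similar on both paths.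

Here the level is ωB97M-V/def2-TZVP//B3LYP-D3(BJ)/def2-SVP in the gas phase, energies are told in electronic energy and a barrier is measured from the reactant at its lowest located minimum, save where something else is named. The blind forecast that the shift away from the group path would have the lower barrier holds: the barrier in electronic energy above the reactant at its lowest located minimum at ωB97M-V/def2-TZVP//B3LYP-D3(BJ)/def2-SVP in the gas phase on the shift onto the substituted carbon path, 8.8 kcal/mol, is higher than that on the shift away from the group path, 4.4 kcal/mol. On the size of the separation, the blind forecast of 3.0 kcal/mol for the gap by which the shift away from the group path would lie below the other, both barriers taken in electronic energy above the reactant at its lowest located minimum at ωB97M-V/def2-TZVP//B3LYP-D3(BJ)/def2-SVP in the gas phase, came out 1.4 kcal/mol too small, which counts as a hit.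

The next question concerns the saddle points themselves. Charges are IAO charges and bond orders are Wiberg bond orders in the IAO basis, at B3LYP-D3(BJ)/def2-SVP. How far has the new bond to boron come on each path? For the carbon next to the hydrogen-bearing side, B1-C9 has covered 57% of the way to its product bond order at the transition state of the shift away from the group path. For the bromine-bearing carbon, B1-C2 has covered 56% of the way to its product bond order at the transition state of the shift onto the substituted carbon path. On the position along the reaction coordinate, the transition state is central in both paths.

B1-C8 breaks on both paths, and its state at the saddle point is the next thing to compare. The two paths are about the same in the share of its change in bond order that B1-C8 has made, the charge on B1 and the charge on C8, all at the transition state. What remains is the atom that receives boron, C9 on one path and C2 on the other. At these two atoms the calculation places -0.19 e on C9 at the transition state of the shift away from the group path and -0.11 e on C2 at the transition state of the shift onto the substituted carbon path.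

Back at the energies of the two paths, the shift away from the group path is favoured over the shift onto the substituted carbon path, of the paths computed. In numbers, the barrier in electronic energy above the reactant at its lowest located minimum at ωB97M-V/def2-TZVP//B3LYP-D3(BJ)/def2-SVP in the gas phase of the shift onto the substituted carbon path lies 4.4 kcal/mol above that of the shift away from the group path.

The two shifts also end in different isomers, with bromine on a saturated carbon in one and on a doubly bonded carbon in the other. For these two products, the reaction energy in electronic energy between the reactant and the product, each at its lowest located minimum at ωB97M-V/def2-TZVP//B3LYP-D3(BJ)/def2-SVP in the gas phase on the shift onto the substituted carbon path, 3.2 kcal/mol, is higher than that on the shift away from the group path, 1.0 kcal/mol. Beside these stands a second pair of barriers: the barrier in electronic energy above the reactant at its lowest located minimum at B3LYP-D3(BJ)/def2-SVP in the gas phase on the shift onto the substituted carbon path, 9.7 kcal/mol, is higher than that on the shift away from the group path, 4.9 kcal/mol.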